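At the reactant end of the path no bond has started to change: two ketenes stand as a complex, each still whole, and the reaction to come reads `C[C:1](C)=[C:5]=O.CCC(C)=[C:6]=[O:9]>>CC/C(C)=[C:6]1/[C:1](C)(C)[C:5](=O)[O:9]1`. As drawn, from left to right, this step is a [2+2] cycloaddition of two ketenes to a 4-alkylidene beta-lactone (the diketene type).

Take the left-hand molecule, `C[C:1](C)=[C:5]=O`. Its chain of three atoms runs from C1 through C5 to an oxygen that carries no label. C1 bears two methyl groups and no hydrogen. C5 stands between two double bonds and bears no group beyond that oxygen. The partner, `CCC(C)=[C:6]=[O:9]`, has the same kind of chain, with C6 as its central carbon and O9 as its oxygen. The carbon at the other end of that chain carries no label and bears one methyl group and one ethyl group. So the labels mark an end carbon and the central carbon of the left-hand ketene, and the central carbon and the oxygen of its partner.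

Now read across to the product, `CC/C(C)=[C:6]1\[O:9][C:5](=O)[C:1]1(C)C`. Two bonds form. C1-C6 forms, and it joins the carbon with the two methyl groups to the central carbon of the second ketene. C5-O9 forms, and it joins the central carbon of the first ketene to the oxygen of the second. The ring of the product has four members, one of them an oxygen. Going round it, one meets C1, C5, O9 and C6.

Each ketene gives two neighbouring atoms to that ring, and no bond breaks outright as drawn. C1-C5 drops to a single bond. C6-O9 drops to a single bond. The unlabelled oxygen stays doubly bonded to C5, which gives the ring its carbonyl group. C6 keeps its double bond to the carbon with the ethyl and methyl groups, and that double bond now stands outside the ring. In the product C1 carries its two methyl groups and is joined to both C5 and C6, while O9 links C5 and C6.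

Energies are electronic, at B3LYP-D3(BJ)/def2-SVP in the gas phase, counted from the complex of the two partners; how far a bond has come means the share made of its change in Wiberg bond order between the path's two ends. 27.3 kcal/mol is the barrier, -29.2 kcal/mol the reaction energy. The saddle point has C1-C6 at 1.77 Å (bond order 0.60) and C5-O9 at 2.47 Å (bond order 0.11). 36%: so far, on the mean, the two forming bonds have come at the saddle point; over 251 steps of the class, computed alike, the median is 33%, and the middle eight tenths run from 26% to 44%: this step lies inside that span. Halved at the median of their reaction energies, -30.8 kcal/mol, these steps show a median of 28% at the saddle points of the more downhill half and of 39% in the other half: in this class the bonds have come less far at the saddle points of the more downhill steps; this step is of the less downhill half. The 87 classes computed alike, cut in three by their median reaction energies: in the most downhill third (-107.9 kcal/mol to -31.5 kcal/mol) the classes' saddle points lie at a median of 27%, in the middle third at 39%, in the third at the uphill end (-9.5 kcal/mol to +39.7 kcal/mol) at 51%; this step's class, at -30.8 kcal/mol, is of the middle third; for related steps textbooks know this direction, the more downhill the earlier the saddle point, as the Hammond postulate. Of every 100 steps of this step's class 97 have the bond in C1-C6's place further along at the saddle point, 0 the one in C5-O9's place, and in 3 the two are level or no call can be made; in this step C1-C6 is the further along. Eight of ten or more of the steps of this step's class keep within 11 points of its median; allow for as much on a next step of the class; less far the more downhill that next step is.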